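What does this step cost, `C(F)(F)(F)[C@]1(O[CH2:5]C)c2c(ccc(Cl)c2)NC(=O)O1.[N:7]1(C(=O)c2ccccc2C1=O)[O:6]>>c1c(Cl)cc2[C@@](O[CH:5]C)(C(F)(F)F)OC(=O)Nc2c1.[N:7]1(C(c2c(cccc2)C1=O)=O)[OH:6]`, and what does its transition state look like?

The forecaster thought of an electrophilic radical at O6 that would pull H5 off C5, leaving a carbon radical next to oxygen. The forecaster was given the structures, the bonds that change, the method and the questions, and no number. Read left to right, the step is a hydrogen atom transfer to the phthalimide N-oxyl radical.

Let us read the drawing slowly. C5 is the methylene carbon of the ethoxy group. Its oxygen is bonded to a ring carbon that also bears the trifluoromethyl group and the carbamate oxygen. O6 is bonded to N7 of the imide ring.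

The forecaster reasoned that the new oxygen-hydrogen bond should be fairly weak for such a bond, because delocalisation onto nitrogen would stabilise the oxyl radical. It reasoned that the lone pair of the ether oxygen would weaken the C5-H5 bond. The forecaster argued that the trifluoromethyl group and the carbamate oxygen would draw electron density away and curb that donation. The C5-H5 bond was expected to stay somewhat stronger than in a simple dialkyl ether, and the step should be uphill.

The forecaster also reasoned that an electrophilic oxyl would prefer a hydridic carbon-hydrogen bond, and that partial positive charge on C5 would be poorly supported. That should push the barrier above the one for ordinary ethers. The forecaster expected a somewhat late transition state with the hydrogen past the midpoint, because the step should be uphill. It pictured C5-H5 stretched and H5-O6 short there.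

Now we can turn to the calculation. For the energies, barriers are counted from the complex of both partners, as gas-phase electronic energy. Both energies and geometries were produced by a neural network potential, OrbMol v2. The potential mimics ωB97M-V/def2-TZVPD. A small network taught on like steps at the potential's target DFT level adjusted the electronic energies and left the geometries unchanged.

The computation finds a barrier of 28.4 kcal/mol. The blind forecast of 17.0 kcal/mol for the barrier came out 11.4 kcal/mol too low. Beside that barrier stands a reaction energy of 16.5 kcal/mol, from start to end of the path, with the products together as one complex. The barrier starts from a single arrangement and conformer of the partners, and a lower one may exist.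

Now for the geometry. The N7-O6 bond appears as N7-O6 at 1.25 Å at the path's start, N7-O6 at 1.33 Å at the saddle and N7-O6 at 1.37 Å in the path's last minimum. Take C5-H5 next: the calculation places C5-H5 at 1.09 Å at the start of the path and C5-H5 at 1.32 Å at the saddle point. The forecast of 1.32 Å for C5-H5 proved right to the printed digit. On the oxygen side, the optimised structures have an H5-O6 distance of 0.98 Å at the end of the path and H5-O6 at 1.23 Å at the saddle point. The guess of 1.19 Å for H5-O6 lay 0.04 Å too short. Zero-point energy is not part of the electronic energies, and a hydrogen moves in this step.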